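At the reactant end of the path stands one molecule, `C[C:6](=O)[NH:3][CH:2]=O`. Its nitrogen N3 carries two acyl groups. On one side is the acetyl carbon C6, which bears a methyl group and an oxygen. On the other side is the formyl carbon C2, which bears an oxygen and the hydrogen H2.

The products are `C[CH:6]=O` and `O=[C:2]=[NH:3]`. Reading the two sides against each other gives the list of changes. C6-N3 breaks. C2-H2 breaks. C6-H2 forms. The hydrogen thus passes from the formyl carbon to the acetyl carbon, and the nitrogen stays with C2. The four reacting atoms C6, N3, C2 and H2 form a ring of four atoms in the transition state.

Three things are open. How high is the barrier? Where on the path does the transition state lie? Does the path pass through one stage or several?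

Two conventions come before any number. On the energies, what follows is electronic energy at B3LYP-D3(BJ)/def2-SVP in the gas phase wherever nothing else is named, with each barrier counted from the minimum at the reactant end of the path. On the bonds, by bond order is meant the Wiberg bond order in the IAO basis.

Where do the atoms stand at the start of the stretch? The distance from H2 to C6 is the thing to look at, next to the two bonds that are to break. 1% into the stretch of the path in which the bonds change, the electronic energy at B3LYP-D3(BJ)/def2-SVP in the gas phase stands at 18.1 kcal/mol above the minimum at the reactant end of the path; C6-H2 is 2.27 Å long (bond order 0.00), C2-H2 is 1.12 Å long (0.89), C6-N3 is 1.46 Å long (0.94).

How many stages does the path have from here on? The calculation finds that the path runs in one stage.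

Where does the top lie? According to the calculation, the transition state comes at 67% of the stretch of the path in which the bonds change. As for its character, judged by how far the bond changes have come, the transition state is central.

How far have the individual bonds come at that place? For one pair the calculation gives an answer: C6-N3 is further along than C6-H2 at the transition state.

Each bond also has a midpoint of its own on the path. For the bond from nitrogen to the acetyl carbon, C6-N3 reaches half of its change at 55% of the stretch of the path in which the bonds change. For the bond that holds the hydrogen in the reactant, C2-H2 reaches half of its change at 66% of that stretch. For the new bond to the hydrogen, C6-H2 reaches half of its change at 68% of that stretch.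

What does the molecule look like just beyond the top? The place of H2 between its two carbons is what to look at, along with the distance between C6 and N3. 74% into the stretch of the path in which the bonds change, the electronic energy at B3LYP-D3(BJ)/def2-SVP in the gas phase stands at 67.6 kcal/mol above the minimum at the reactant end of the path; C6-H2 is 1.25 Å long (bond order 0.62), C2-H2 is 1.56 Å long (0.22), C6-N3 is 1.99 Å long (0.27).

How high, then, is the barrier? For the path itself the calculation gives a 70.4 kcal/mol barrier in electronic energy above the minimum at the reactant end of the path at B3LYP-D3(BJ)/def2-SVP in the gas phase. On the same geometries the second method gives a 74.0 kcal/mol barrier in electronic energy above the minimum at the reactant end of the path at ωB97M-V/def2-TZVP//B3LYP-D3(BJ)/def2-SVP in the gas phase.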